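I start with the drawing: `C[N:4]=[N+:9]=[N-:6].CC(C)O[C:7]1=[CH:3]CCC1>>CC(C)O[C@:7]12CCC[C@H:3]1[N:6]=[N:9][N:4]2C`. C7 carries an isopropoxy group through its oxygen. C3, its neighbour across the ring double bond, carries one hydrogen. N4 carries the methyl group. N9 is the middle nitrogen, with the formal plus charge, and N6 is the end nitrogen, with the formal minus charge and no substituent.

The step drawn here, read from left to right, is a 1,3-dipolar cycloaddition of an azide to an alkene.

Now the bonds. N4-C7 forms. N6-C3 forms. C7-C3 drops to a single bond. N4-N9 drops to a single bond. I commit to that reading: the nitrogen with the methyl group ends up on the carbon with the oxygen, and the end nitrogen on the carbon with the hydrogen. At the saddle point the reacting atoms form a ring of five atoms. That saddle point and the minima on both sides were optimised at B3LYP-D3(BJ)/def2-SVP. Every other level here is a single point on those geometries.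

Two questions now. How high is the barrier at each level? How far does each barrier stand from the one at the geometry's own level?

Unless the sentence names something else, read every energy as electronic energy at B3LYP-D3(BJ)/def2-SVP in the gas phase and every barrier as measured from the separated molecules. The calculation gives a barrier of 12.0 kcal/mol at B3LYP-D3(BJ)/def2-SVP in the gas phase, in electronic energy, above the separated molecules. I move on to the single points, one at a time. The first yields a barrier of 20.2 kcal/mol at B3LYP/6-31G(d)//B3LYP-D3(BJ)/def2-SVP in the gas phase, in electronic energy, above the separated molecules. The second brings a barrier of 16.9 kcal/mol at B3LYP-D3(BJ)/def2-TZVP//B3LYP-D3(BJ)/def2-SVP in the gas phase, in electronic energy, above the separated molecules. The third returns a barrier of 22.1 kcal/mol at M06-2X/def2-TZVP//B3LYP-D3(BJ)/def2-SVP in the gas phase, in electronic energy, above the separated molecules.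

Now the step as a whole, from one side to the other. I start again from the geometry's own level, with a -31.3 kcal/mol reaction energy at B3LYP-D3(BJ)/def2-SVP in the gas phase, in electronic energy, between the separate, relaxed molecules of the two sides. The first single point yields a -22.6 kcal/mol reaction energy at B3LYP/6-31G(d)//B3LYP-D3(BJ)/def2-SVP in the gas phase, in electronic energy, between the separate, relaxed molecules of the two sides. The second brings a -23.9 kcal/mol reaction energy at B3LYP-D3(BJ)/def2-TZVP//B3LYP-D3(BJ)/def2-SVP in the gas phase, in electronic energy, between the separate, relaxed molecules of the two sides. The third returns a -30.5 kcal/mol reaction energy at M06-2X/def2-TZVP//B3LYP-D3(BJ)/def2-SVP in the gas phase, in electronic energy, between the separate, relaxed molecules of the two sides.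

Back to the second question, level by level. In electronic energy in the gas phase, the change from B3LYP-D3(BJ)/def2-SVP to B3LYP/6-31G(d)//B3LYP-D3(BJ)/def2-SVP raises the barrier, counted from the separated molecules, by 8.2 kcal/mol. For the second single point, in electronic energy in the gas phase, the change from B3LYP-D3(BJ)/def2-SVP to B3LYP-D3(BJ)/def2-TZVP//B3LYP-D3(BJ)/def2-SVP raises the barrier, counted from the separated molecules, by 4.9 kcal/mol. For the third, in electronic energy in the gas phase, the change from B3LYP-D3(BJ)/def2-SVP to M06-2X/def2-TZVP//B3LYP-D3(BJ)/def2-SVP raises the barrier, counted from the separated molecules, by 10.1 kcal/mol.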